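The first partner, `C1CC1[N+:7](=[CH2:3])[O-:8]`, carries a cyclopropyl ring on N7. N7 bears a formal positive charge, is drawn with a double bond to the methylene carbon C3 and with a single bond to O8, which bears the formal negative charge. The second partner, `C[C:9]([N+](=O)[O-])=[CH2:4]`, is an alkene. Its carbon C9 holds a methyl group and a nitro group, and its other end, C4, is a plain methylene group.

The product is `C[C@:9]1([N+](=O)[O-])[CH2:3][N:7](C2CC2)[O:8][CH2:4]1`. In it C3 is bonded to C9 and O8 is bonded to C4, so a ring has closed from C3, N7, O8, C4 and C9. Two new bonds are therefore needed: C3-C9 forms and O8-C4 forms. Within the partners, C3-N7 drops to a single bond and C9-C4 drops to a single bond. C9 ends up as a stereocentre with four different neighbours: the methyl group, the nitro group, C3 and C4.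

What the drawings leave open is the course between the two ends. Where do the atoms stand at the points along the path, and what does each point cost? Where does the transition state lie? How high is the barrier? In the calculation the reacting atoms form a ring of five atoms at the transition state, and its shape is endo.

Two conventions come ahead of any number. For the energies, unless something else is named, an energy here is an electronic energy at B3LYP-D3(BJ)/def2-SVP in the gas phase, and a barrier is counted from the complex of the two partners. For the bonds, the bond orders are of Wiberg's kind, in the IAO basis.

Does the path hold a resting place between the two ends? According to the calculation, the path has a single stage.

The place to look now is the pair of gaps that must close, the one between C3 and C9 and the one between O8 and C4. In the computed path, at 24% of the stretch of the path in which the bonds change the electronic energy at B3LYP-D3(BJ)/def2-SVP in the gas phase is 6.9 kcal/mol above the complex of the two partners, with C3-C9 at 2.52 Å (bond order 0.11), O8-C4 at 2.19 Å (0.20).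

The next thing to look for is the top of the profile, with the same two distances and their bond orders as the measure. Where on the stretch is it? The calculation finds that the transition state lies at 52% of the stretch of the path in which the bonds change. There, at 52% of the stretch of the path in which the bonds change the electronic energy at B3LYP-D3(BJ)/def2-SVP in the gas phase is 12.0 kcal/mol above the complex of the two partners, with C3-C9 at 2.19 Å (bond order 0.36), O8-C4 at 1.92 Å (0.48).

How does that place look when it is read from the bond changes themselves? Here judged by how far the bond changes have come, the transition state is central.

What remains is the height of the climb, counted from the complex of the two partners. The path's own level yields a barrier of 12.0 kcal/mol in electronic energy above the complex of the two partners at B3LYP-D3(BJ)/def2-SVP in the gas phase. A single-point energy on the same geometries leads to a barrier of 14.7 kcal/mol in electronic energy above the complex of the two partners at ωB97M-V/def2-TZVP//B3LYP-D3(BJ)/def2-SVP in the gas phase.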